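`C=CC[N+:9](=[CH2:4])[O-:6].CC[C:1](C)=[CH2:7]`

In the nitrone, C4 is a bare methylene end double-bonded to N9, which bears the positive formal charge and an allyl group, and O6 on N9 bears the negative one. In the alkene, C7 is a bare methylene end as well, while C1 at the other end of the double bond carries a methyl and an ethyl group. The reaction as drawn is `C=CC[N+:9](=[CH2:4])[O-:6].CC[C:1](C)=[CH2:7]>>C=CC[N:9]1[CH2:4][CH2:7][C@:1](C)(CC)[O:6]1`.

As drawn, from left to right, this step is a 1,3-dipolar cycloaddition of a nitrone to an alkene.

Which bonds have to change? Two bonds form, C4-C7 and O6-C1. C4-N9 and C7-C1 each drop to a single bond. The product holds a five-membered ring.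

What might one forecast from these structures alone? The forecaster judged neither partner to be strongly activated, and it expected a barrier to match. The forecaster reasoned that the step would trade two pi bonds for two sigma bonds. It thought the new carbon-oxygen bond would be rather weak and that the disubstituted alkene would already be stabilised, so it expected a downhill step that stopped short of an extreme.

How high is the barrier, then? Unless something else is named, barriers are counted from the separated molecules and given in electronic energy, in the gas phase, at ωB97M-V/def2-TZVP//B3LYP-D3(BJ)/def2-SVP. The calculation gives an 11.9 kcal/mol barrier in electronic energy above the separated molecules at ωB97M-V/def2-TZVP//B3LYP-D3(BJ)/def2-SVP in the gas phase. The blind forecast of 13.5 kcal/mol for the barrier in electronic energy above the separated molecules at ωB97M-V/def2-TZVP//B3LYP-D3(BJ)/def2-SVP in the gas phase lies 1.6 kcal/mol over the calculated value and counts as a hit.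

What becomes of that number in other kinds of energy? The first correction yields a 13.2 kcal/mol barrier in electronic energy with zero-point energy above the separated molecules at ωB97M-V/def2-TZVP//B3LYP-D3(BJ)/def2-SVP in the gas phase. Next comes a 12.7 kcal/mol barrier in enthalpy above the separated molecules at ωB97M-V/def2-TZVP//B3LYP-D3(BJ)/def2-SVP in the gas phase. The following kind yields a 25.9 kcal/mol barrier in free energy (harmonic, 1 atm) above the separated molecules at ωB97M-V/def2-TZVP//B3LYP-D3(BJ)/def2-SVP in the gas phase. Beside it stands a 26.5 kcal/mol barrier in free energy (low modes after Grimme, 1 atm) above the separated molecules at ωB97M-V/def2-TZVP//B3LYP-D3(BJ)/def2-SVP in the gas phase. A standard state is the reference concentration or pressure to which the free energy of every molecule is referred, and for dissolved species it is a fixed molarity. With that molar reference, the harmonic treatment yields a 24.0 kcal/mol barrier in free energy (harmonic, 1 M) above the separated molecules at ωB97M-V/def2-TZVP//B3LYP-D3(BJ)/def2-SVP in the gas phase. The treatment of the low modes yields a 24.6 kcal/mol barrier in free energy (low modes after Grimme, 1 M) above the separated molecules at ωB97M-V/def2-TZVP//B3LYP-D3(BJ)/def2-SVP in the gas phase.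

Does the height depend on the method? Keeping the structures of the saddle point and of the minima on both sides as B3LYP-D3(BJ)/def2-SVP gave them, the barrier in electronic energy above the separated molecules in the gas phase is 6.5 kcal/mol at B3LYP-D3(BJ)/def2-SVP, 10.8 kcal/mol at M06-2X/6-311+G(d,p), 9.9 kcal/mol at PBE0-D3(BJ)/def2-TZVP, 8.9 kcal/mol at ωB97X-D/def2-SVP and 11.9 kcal/mol at ωB97M-V/def2-TZVP. Each method can also be held against the one that supplied the geometries. Going from B3LYP-D3(BJ)/def2-SVP to ωB97X-D/def2-SVP//B3LYP-D3(BJ)/def2-SVP, in electronic energy in the gas phase, raises the barrier, counted from the separated molecules, by 2.4 kcal/mol. Likewise, going from B3LYP-D3(BJ)/def2-SVP to PBE0-D3(BJ)/def2-TZVP//B3LYP-D3(BJ)/def2-SVP, in electronic energy in the gas phase, raises the barrier, counted from the separated molecules, by 3.4 kcal/mol. Finally, going from B3LYP-D3(BJ)/def2-SVP to M06-2X/6-311+G(d,p)//B3LYP-D3(BJ)/def2-SVP, in electronic energy in the gas phase, raises the barrier, counted from the separated molecules, by 4.3 kcal/mol.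

What does a surrounding continuum do? Two media remain, each with two models. Going from the gas phase to a conductor-like polarizable continuum model of toluene at B3LYP-D3(BJ)/def2-SVP, in electronic energy, raises the barrier, counted from the separated molecules, by 1.6 kcal/mol. Going from the gas phase to the SMD (solvation model based on density) continuum model of toluene at B3LYP-D3(BJ)/def2-SVP, in electronic energy, raises the barrier, counted from the separated molecules, by 1.7 kcal/mol. Going from the gas phase to a conductor-like polarizable continuum model of acetonitrile at B3LYP-D3(BJ)/def2-SVP, in electronic energy, raises the barrier, counted from the separated molecules, by 2.9 kcal/mol. Going from the gas phase to the SMD (solvation model based on density) continuum model of acetonitrile at B3LYP-D3(BJ)/def2-SVP, in electronic energy, raises the barrier, counted from the separated molecules, by 2.6 kcal/mol.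

Where does the step lead? The step has a -25.3 kcal/mol reaction energy in electronic energy between the minima at the two ends of the path at B3LYP-D3(BJ)/def2-SVP in the gas phase. It has a -31.4 kcal/mol reaction energy in electronic energy between the minima at the two ends of the path at ωB97M-V/def2-TZVP//B3LYP-D3(BJ)/def2-SVP in the gas phase. It also has a -36.8 kcal/mol reaction energy in electronic energy between the separate, relaxed molecules of the two sides at ωB97M-V/def2-TZVP//B3LYP-D3(BJ)/def2-SVP in the gas phase. The blind forecast of -29.0 kcal/mol for the reaction energy in electronic energy between the separate, relaxed molecules of the two sides at ωB97M-V/def2-TZVP//B3LYP-D3(BJ)/def2-SVP in the gas phase lies 7.8 kcal/mol over the calculated value.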